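What happens to the bonds in `[H]/N=[C:6]1\[N:2]=[C:8](C)C[CH:3]1C>>C[C:8]1([N:2]=[C:6]=N)C[CH:3]1C`, and what barrier does this step have?

C3-C8 forms, and C3-C6 breaks. What is called its class here: steps of two public data sets, computed anew, whose bonds form, break and change in order between the same elements and in the same pattern as this one's.

Take the reactant as drawn, and go round it slowly. It is a neutral molecule with a five-membered ring of four carbons and one nitrogen: C6, N2, C8, an unlabelled methylene carbon and C3. N2 stands between C6 and C8, with a single bond to C6 and a double bond to C8. C6 also bears, outside the ring, a double bond to a second nitrogen, and that nitrogen carries one hydrogen. C8 bears a methyl group and is bonded to the methylene carbon. C3 is bonded to that same methylene carbon and to C6, and it bears a methyl group and one hydrogen.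

Now the changes at these atoms. C6-N2 rises to a double bond, and C8-N2 drops to a single bond. At the saddle point the reacting atoms form a ring of four atoms. Each hydrogen stays on the atom that carries it in the reactant, and so does each methyl group.

The product, an isomer of the reactant, is new in two places. A three-membered ring of C3, C8 and the methylene carbon has appeared, and C8 now bears its methyl group and a single bond to N2 as well as its two ring bonds. C6 now stands in no ring and bears two double bonds, one to N2 and one to the nitrogen with the hydrogen: this open chain is a carbodiimide group.

Both barriers are electronic energies in the gas phase, counted from the minimum at the reactant end of the path, on geometries from B3LYP-D3(BJ)/def2-SVP. -0.6 kcal/mol: by so much this step's barrier moves from B3LYP/def2-SVP, 86.7 kcal/mol, to B3LYP-D3(BJ)/def2-SVP, 86.1 kcal/mol. The 135 steps of its class computed alike show -0.6 kcal/mol in the median for that change, eight of ten between -1.4 kcal/mol and +0.3 kcal/mol: this step lies inside that span. The barrier at B3LYP/def2-SVP with the class's median added came within 0.9 kcal/mol of the barrier at B3LYP-D3(BJ)/def2-SVP in eight of ten or more of these steps: allow for as much on a next step of the class. For this step too the sum came within the allowance: 86.1 kcal/mol, 0.0 kcal/mol from its barrier at B3LYP-D3(BJ)/def2-SVP; with nothing added the two barriers lie 0.6 kcal/mol apart; this step is one of the 135 steps counted.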